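Student: How high is the barrier for this cycloaddition, and how far does the number depend on the level it is quoted at?

Tutor: Start with the drawn structures. The diene `[CH2:6]=[CH:7]/[CH:2]=[CH:1]/SCC` carries an ethylsulfanyl group on C1, one end of its four-carbon chain; the other end, C6, is a plain methylene. In the dienophile `[CH2:9]=[CH:5]C=O` the aldehyde group sits on C5, and C9 is the unsubstituted methylene end. The whole step is `CCS/[CH:1]=[CH:2]/[CH:7]=[CH2:6].O=C[CH:5]=[CH2:9]>>CCS[C@H:1]1[CH:2]=[CH:7][CH2:6][C@@H:5](C=O)[CH2:9]1`.

The product `CCS[C@H:1]1[CH:2]=[CH:7][CH2:6][C@@H:5](C=O)[CH2:9]1` is a six-membered carbocycle. To reach it, two bonds form: C6-C5 is a new bond and C1-C9 is a new bond. So the carbon bearing sulfur is joined to the methylene end of the dienophile, and the carbon bearing the aldehyde is joined to the methylene end of the diene. Inside the diene, C6-C7 drops to a single bond, C2-C1 drops to a single bond, and C7-C2 rises to a double bond. In the dienophile, C5-C9 drops to a single bond.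

At the saddle point the reacting atoms form a ring of six atoms; the diene is s-cis and the approach is endo. The saddle point and the minima on both sides were optimised at B3LYP-D3(BJ)/def2-SVP, and every other level is a single point on those structures.

How high is the climb, and what does the reaction give back? A word on conventions: barriers are counted from the separated molecules; unless something else is named they are given in electronic energy, in the gas phase, at B3LYP-D3(BJ)/def2-SVP. At the level of the geometries the calculation finds a barrier of 9.5 kcal/mol in electronic energy above the separated molecules at B3LYP-D3(BJ)/def2-SVP in the gas phase. Beside it stands a -42.9 kcal/mol reaction energy in electronic energy between the separate, relaxed molecules of the two sides at B3LYP-D3(BJ)/def2-SVP in the gas phase.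

What does each of the other levels say of the same saddle point? Take the related names in turn. One single point yields a barrier of 14.8 kcal/mol in electronic energy above the separated molecules at B3LYP-D3(BJ)/def2-TZVP//B3LYP-D3(BJ)/def2-SVP in the gas phase; going from B3LYP-D3(BJ)/def2-SVP to B3LYP-D3(BJ)/def2-TZVP//B3LYP-D3(BJ)/def2-SVP, in electronic energy in the gas phase, raises the barrier, counted from the separated molecules, by 5.3 kcal/mol. Next comes a barrier of 22.0 kcal/mol in electronic energy above the separated molecules at B3LYP/6-31G(d)//B3LYP-D3(BJ)/def2-SVP in the gas phase, and going from B3LYP-D3(BJ)/def2-SVP to B3LYP/6-31G(d)//B3LYP-D3(BJ)/def2-SVP, in electronic energy in the gas phase, raises the barrier, counted from the separated molecules, by 12.5 kcal/mol. Then there is a barrier of 11.6 kcal/mol in electronic energy above the separated molecules at M06-2X/6-31G(d)//B3LYP-D3(BJ)/def2-SVP in the gas phase, and going from B3LYP-D3(BJ)/def2-SVP to M06-2X/6-31G(d)//B3LYP-D3(BJ)/def2-SVP, in electronic energy in the gas phase, raises the barrier, counted from the separated molecules, by 2.1 kcal/mol. For the remaining level, going from B3LYP-D3(BJ)/def2-SVP to PBE0-D3(BJ)/def2-TZVP//B3LYP-D3(BJ)/def2-SVP, in electronic energy in the gas phase, raises the barrier, counted from the separated molecules, by 2.2 kcal/mol.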